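In `C/[CH:4]=[CH:7]/[CH2:8][O:1]/[CH:6]=[CH:3]/c1ccoc1>>C[C@@H:4]([CH:7]=[CH2:8])[C@H:3](c1ccoc1)[CH:6]=[O:1]`, the new bond C3-C4 forms and the bond O1-C8 breaks: one sigma bond is made and one is broken. The reactant is an allyl vinyl ether, and O1 joins its two parts. On one side of O1 stands the vinyl part, with C6 double-bonded to C3 and the furan ring attached to C3. On the other side stands the allyl part: the methylene carbon C8, then C7 double-bonded to C4, with a methyl group on C4. Both double bonds are drawn trans. Reading along the chain gives C3, C6, O1, C8, C7 and C4, six atoms in a row, with a double bond at each end and the bond to be broken in the middle. The two chain ends, C3 and C4, are the atoms that must meet. Three electron pairs have to be redistributed: the two pi pairs and the sigma pair between O1 and C8. At the oxygen end, C6-O1 rises to a double bond and C3-C6 drops to a single bond, which turns the vinyl part into an aldehyde group on C3. At the other end, C8-C7 rises to a double bond and C7-C4 drops to a single bond, which leaves a terminal vinyl group on C4. The methyl group on C4 and the furan ring on C3 are thus brought onto neighbouring carbons. The five atoms of the furan ring carry no labels, and the ring stays attached to C3. No hydrogen moves in the step, and the product is an isomer of the reactant. C3 and C4 are both stereocentres in the product as drawn, each with four different groups. At the saddle point the reacting atoms form a ring of six atoms in a boat shape. How much energy does it take to reach that saddle point?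

Each number in a solvent rests on single points at the gas-phase geometries, in electronic energy at B3LYP-D3(BJ)/def2-SVP, and is set against the gas phase; the barrier is counted from the minimum at the reactant end of the path; up to 0.5 kcal/mol counts as about the same. For this rearrangement the calculation gives a barrier of 26.8 kcal/mol in the gas phase. With the conductor-like model, acetonitrile lowers the barrier by 1.5 kcal/mol; toluene lowers it by 0.8 kcal/mol. With SMD, acetonitrile lowers the barrier by 0.6 kcal/mol; toluene lowers it by 0.1 kcal/mol: the second counts as about the same as in the gas phase. The two continuum models part most for acetonitrile: SMD gives a barrier 0.9 kcal/mol higher than the conductor-like model. By charge is meant the IAO charge. The labelled atoms are C3, C6, O1, C8, C7 and C4, the six-atom chain of the ether as drawn, and at them C3-C4 forms, O1-C8 breaks, C6-O1 and C8-C7 rise to double bonds, and C3-C6 and C7-C4 drop to single bonds. The labelled atoms bear 0.22 e more charge, whatever its sign, at the transition state than at the reactant end of the path. In every 100 steps computed alike whose labelled atoms bear over 0.10 e more charge, signs aside, at the transition state, acetonitrile in the conductor-like model lowers the barrier in 64, raises it in 16 and leaves it about the same in 20: this step belongs to the 64 with the lower barrier; in SMD acetonitrile lowers this step's barrier.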